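`CC(C)(C)OC[C:4]#[CH:8].C[S:3][OH:2]`

Which of C4-H2, C8-S3 and O2-H2 have to be made, and which broken, in `CC(C)(C)OC[C:4]#[CH:8].C[S:3][OH:2]>>CC(C)(C)OC/[CH:4]=[CH:8]/[S@:3](C)=[O:2]`?

The step drawn here, read from left to right, is a syn addition of a sulfenic acid to an alkyne over five centres, giving the vinyl sulfoxide.

C4-H2 and C8-S3 are new on the product side, and O2-H2 is gone. H2 passes from O2 to C4, and S3 becomes bonded to C8.

What stands on the left? The alkyne `[CH:8]#[C:4]COC(C)(C)C` is a tert-butyl ether with a terminal triple bond: C8 carries a hydrogen, and C4 carries a methylene group whose oxygen bears the tert-butyl group. The sulfenic acid `C[S:3][OH:2]` has a sulfur, S3, that carries a methyl group and O2, and O2 carries H2.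

What stands on the right? There is one molecule, the vinyl sulfoxide `C[S@:3](=[O:2])/[CH:8]=[CH:4]/COC(C)(C)C`. C4-C8 is drawn as a triple bond in the alkyne and as a double bond here. C8 carries S3 and its own hydrogen, and C4 carries the former H2 and the methylene group.

What does the drawing show at the reacting atoms? S3 is a stereocentre with one drawn configuration, bearing the methyl group, C8 and a doubly bonded O2. Across C4-C8, S3 and the methylene group stand trans, and S3 and H2 stand cis.

Reaction energies are differences between the separate, relaxed molecules of the two sides; only the level of the energy changes: the geometries are those of B3LYP-D3(BJ)/def2-SVP; all energies are electronic energies in the gas phase.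

This step's reaction energy is -29.0 kcal/mol at B3LYP-D3(BJ)/def2-SVP and -34.2 kcal/mol at ωB97M-V/def2-TZVP; that is a shift of -5.2 kcal/mol.

Among the 289 steps counted for this class, the median shift is -4.4 kcal/mol, with eight of ten between -5.1 kcal/mol and -2.8 kcal/mol; this step is among those counted and lies under that span.

On a further step of the class, the reaction energy at ωB97M-V/def2-TZVP is estimated as the one at B3LYP-D3(BJ)/def2-SVP less 4.4 kcal/mol, with a margin of 1.6 kcal/mol, as far as that span reaches from the median; the margin tells how well the one level can stand in for the other in this class, not how accurate either is.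

For this step the rule yields -29.0 kcal/mol less 4.4 kcal/mol, that is -33.4 kcal/mol, where ωB97M-V/def2-TZVP gives -34.2 kcal/mol; the difference, 0.8 kcal/mol, is inside the margin; a step beyond the span's end nearer the median can still lie inside the margin, which is the span's longer side.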